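Student: For the step `F[C:6]([CH:9]=[CH2:5])=[CH2:7].COC(=O)C[CH:8]=[O:3]>>COC(=O)C[C@H:8]1[CH2:7][C:6](F)=[CH:9][CH2:5][O:3]1`, how high is the barrier, and how far does that number differ from one level of theory to the next?

Tutor: Start with the bonds. C7-C8 forms between the diene end C7 and the carbonyl carbon C8, and C5-O3 forms between the other diene end C5 and the carbonyl oxygen O3. Within the drawn structures, C7-C6 drops to a single bond, C9-C5 drops to a single bond, C8-O3 drops to a single bond, and C6-C9 rises to a double bond. The fluorine stays on C6, the ester chain stays on C8, and the product is a six-membered ring containing O3.

As drawn, from left to right, this step is a hetero-Diels-Alder reaction of a diene with a heterodienophile.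

At the saddle point the reacting atoms form a ring of six atoms, and its shape is exo. The saddle point and the minima on both sides were optimised at B3LYP-D3(BJ)/def2-SVP, and every other level here is a single point on those geometries. So two questions are open. How high does the saddle point stand above the separated molecules, and what is the energy of the whole step?

What follows is electronic energy at B3LYP-D3(BJ)/def2-SVP in the gas phase, with each barrier counted from the separated molecules, wherever nothing else is named. For the geometry's own level, the calculation finds a barrier of 15.5 kcal/mol in electronic energy above the separated molecules at B3LYP-D3(BJ)/def2-SVP in the gas phase. The whole step comes with a reaction energy of -29.0 kcal/mol in electronic energy between the separate, relaxed molecules of the two sides at B3LYP-D3(BJ)/def2-SVP in the gas phase.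

Now the single points, one at a time, starting with a different basis set. The first of them carries a barrier of 23.0 kcal/mol in electronic energy above the separated molecules at B3LYP/6-31G(d)//B3LYP-D3(BJ)/def2-SVP in the gas phase. For the whole step, this single point has a reaction energy of -23.0 kcal/mol in electronic energy between the separate, relaxed molecules of the two sides at B3LYP/6-31G(d)//B3LYP-D3(BJ)/def2-SVP in the gas phase. From B3LYP-D3(BJ)/def2-SVP to B3LYP/6-31G(d)//B3LYP-D3(BJ)/def2-SVP the barrier, counted from the separated molecules, rises by 7.5 kcal/mol; both barriers are in electronic energy in the gas phase.

A third basis set comes next. Here the saddle point stands at a barrier of 20.6 kcal/mol in electronic energy above the separated molecules at B3LYP-D3(BJ)/def2-TZVP//B3LYP-D3(BJ)/def2-SVP in the gas phase. The step as a whole comes with a reaction energy of -22.2 kcal/mol in electronic energy between the separate, relaxed molecules of the two sides at B3LYP-D3(BJ)/def2-TZVP//B3LYP-D3(BJ)/def2-SVP in the gas phase. From B3LYP-D3(BJ)/def2-SVP to B3LYP-D3(BJ)/def2-TZVP//B3LYP-D3(BJ)/def2-SVP the barrier, counted from the separated molecules, rises by 5.1 kcal/mol; both barriers are in electronic energy in the gas phase.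

With that same basis set, two other functionals remain. The first of the pair gives a barrier of 22.6 kcal/mol in electronic energy above the separated molecules at M06-2X/def2-TZVP//B3LYP-D3(BJ)/def2-SVP in the gas phase. Its figure for the whole step is a reaction energy of -30.1 kcal/mol in electronic energy between the separate, relaxed molecules of the two sides at M06-2X/def2-TZVP//B3LYP-D3(BJ)/def2-SVP in the gas phase. From B3LYP-D3(BJ)/def2-SVP to M06-2X/def2-TZVP//B3LYP-D3(BJ)/def2-SVP the barrier, counted from the separated molecules, rises by 7.1 kcal/mol; both barriers are in electronic energy in the gas phase.

The second of the pair has a barrier of 22.1 kcal/mol in electronic energy above the separated molecules at ωB97M-V/def2-TZVP//B3LYP-D3(BJ)/def2-SVP in the gas phase. Beside it stands a reaction energy of -29.6 kcal/mol in electronic energy between the separate, relaxed molecules of the two sides at ωB97M-V/def2-TZVP//B3LYP-D3(BJ)/def2-SVP in the gas phase. From B3LYP-D3(BJ)/def2-SVP to ωB97M-V/def2-TZVP//B3LYP-D3(BJ)/def2-SVP the barrier, counted from the separated molecules, rises by 6.6 kcal/mol; both barriers are in electronic energy in the gas phase.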